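One bond has to be made and one broken in `COc1ccc(/[CH:9]=[CH:2]\[CH2:1][SiH3:5])cc1>>COc1ccc([C@@H:9]([CH:2]=[CH2:1])[SiH3:5])cc1`: Si5-C9 forms and Si5-C1 breaks. The silyl group starts on C1, a methylene carbon, and ends on C9, the carbon that carries the methoxy-substituted benzene ring. No bond from Si5 to C2 stands in either structure, so the silicon crosses from one end of the three-carbon chain to the other. The drawn double bond has to move as well. C1-C2 rises to a double bond, and C2-C9 drops to a single bond. C1 ends as the terminal methylene of a vinyl group, and C9 ends as a stereocentre.

As drawn, from left to right, this step is a 1,3-silyl shift of an allylsilane.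

How high does the saddle point of this shift lie above the allylsilane? One saddle point can carry several numbers, all of them correct, so the convention comes before the answer. What follows is electronic energy at ωB97M-V/def2-TZVP on geometries from B3LYP-D3(BJ)/def2-SVP in the gas phase wherever nothing else is named, with each barrier counted from the reactant at its lowest located minimum. For this shift of silicon from C1 to C9, the calculation finds a barrier in electronic energy above the reactant at its lowest located minimum at ωB97M-V/def2-TZVP//B3LYP-D3(BJ)/def2-SVP in the gas phase that comes to 49.1 kcal/mol.

What happens to that number when the structures stay fixed and only the method for the energy changes? On the geometries optimised at B3LYP-D3(BJ)/def2-SVP, the saddle point's and those of the minima on both sides, the barrier in electronic energy above the reactant at its lowest located minimum in the gas phase comes to 49.0 kcal/mol at B3LYP-D3(BJ)/def2-SVP, 48.7 kcal/mol at M06-2X/6-311+G(d,p), 45.0 kcal/mol at PBE0-D3(BJ)/def2-TZVP, 51.5 kcal/mol at ωB97X-D/def2-SVP and 49.1 kcal/mol at ωB97M-V/def2-TZVP.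

How far does each of these move the number away from the method that supplied the geometries? Take the comparisons one at a time. Set against B3LYP-D3(BJ)/def2-SVP, M06-2X/6-311+G(d,p)//B3LYP-D3(BJ)/def2-SVP moves the barrier, counted from the reactant at its lowest located minimum, by 0.3 kcal/mol, which counts as about the same, both in electronic energy in the gas phase. The next comparison keeps the same reference. Set against B3LYP-D3(BJ)/def2-SVP, PBE0-D3(BJ)/def2-TZVP//B3LYP-D3(BJ)/def2-SVP lowers the barrier, counted from the reactant at its lowest located minimum, by 4.0 kcal/mol, both in electronic energy in the gas phase. One further comparison remains. Set against B3LYP-D3(BJ)/def2-SVP, ωB97X-D/def2-SVP//B3LYP-D3(BJ)/def2-SVP raises the barrier, counted from the reactant at its lowest located minimum, by 2.5 kcal/mol, both in electronic energy in the gas phase.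

One question is left. Once the silyl group sits on C9 and the vinyl group has formed, how do the two ends of the path compare?

The path shows a reaction energy of 4.4 kcal/mol in electronic energy between the minima at the two ends of the path at B3LYP-D3(BJ)/def2-SVP in the gas phase.

The step has a reaction energy of 3.2 kcal/mol in electronic energy between the minima at the two ends of the path at ωB97M-V/def2-TZVP//B3LYP-D3(BJ)/def2-SVP in the gas phase.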